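A: The forecaster could see the two drawn structures, the list of bonds that change, and the method to be used. It saw no length, no bond order and no energy.

B: Then set the structures out as anyone can read them.

A: The reactant is `C[C:7]1([O:5][C:6](N)=O)C[CH2:8]1`, a three-membered carbon ring in which C7 carries a methyl group and O5. O5 is bonded to C6, the carbonyl carbon that also holds the amino group. The product is `C[C:7](C[CH2:8][C:6](N)=O)=[O:5]`, an open chain.

B: Which bonds must change between the two pictures?

A: C7-C8 breaks, and the ring is gone. C6-O5 breaks. C8-C6 forms. C7-O5 rises to a double bond. The reacting atoms O5, C6, C8 and C7 make a ring of four at the transition state.

B: What did the forecaster make of that arrangement?

A: The forecaster judged a four-membered cyclic transition state to be cramped and electronically poor. It reasoned that C7 would carry positive charge supported by its methyl group and by oxygen. It thought that the nitrogen lone pair would support C6. The forecaster concluded that these groups would bring the barrier down somewhat but could not make the step easy.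

B: And where did it expect the saddle point to stand between the two sides?

A: The forecaster reasoned that the opening of the ring and the new ketone should place the product well below the reactant. It argued that the transition state should nonetheless be central, because so much bonding reorganises in one tight geometry. The forecaster pictured both breaking bonds as markedly stretched, with C7-C8 expected to be the slightly longer of the two.

B: Geometry next, then. What does the saddle point look like?

A: The calculation gives lengths of 1.82 Å for C7-C8 and 1.78 Å for C6-O5 and 2.06 Å for C8-C6 at the transition state.

B: Lengths alone say little on bonding. What do bond orders mean here?

A: A word on that: the charges are IAO charges and the bond orders are of Wiberg's kind, in the IAO basis, at B3LYP-D3(BJ)/def2-SVP on the data set's geometries. For the two breaking bonds, the bond order of C7-C8 at the transition state, 0.44, and that of C6-O5, 0.42, are about the same. The forming bond shows a C8-C6 bond order of 0.38 at the transition state, and the carbon-oxygen bond that stays shows a C7-O5 bond order of 1.14.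

B: As shares of each bond's own change?

A: C7-C8 has made 55% of its change in bond order, and C6-O5 has made 59% of its change in bond order. For the new bond, C8-C6 has made 40% of its change in bond order. Over all three, on average the three forming and breaking bonds stand at 51% of their change in bond order.

B: The forecaster spoke of charge on C7 and C6. What do the atoms of the four-membered ring carry?

A: The calculation puts 0.39 e on C7 and 0.54 e on C6. The other two atoms carry -0.54 e on O5 and -0.36 e on C8.

B: Now the energies. By which convention?

A: For all of them, barriers are counted from the reactant as the data set optimised it on its own; unless something else is named they are given in electronic energy, in the gas phase, at B3LYP-D3/TZVP. The RGD1 data set reports no path followed from this saddle point at a DFT level; it assigned the saddle point to this reaction with a trained classifier; the energies, at B3LYP-D3/TZVP, are the set's own, and the bond orders and charges are ours, at B3LYP-D3(BJ)/def2-SVP on the set's geometries. The data set lists this step in the opposite direction: the side told here as the reactant is the one that it lists as the product, and the barrier told here is counted from the data set's own energies of the saddle point and of that side.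

B: How high is the climb?

A: The calculation gives a barrier of 71.2 kcal/mol in electronic energy at B3LYP-D3/TZVP in the gas phase (above the reactant as the data set optimised it on its own).

B: And the two sides against each other?

A: There is a reaction energy in electronic energy at B3LYP-D3/TZVP in the gas phase (between the molecules of the two sides, each as the data set optimised it on its own) that comes to -21.5 kcal/mol. The way back has a reverse barrier in electronic energy at B3LYP-D3/TZVP in the gas phase (above the product as the data set optimised it on its own) that comes to 92.7 kcal/mol.

B: Take the verdicts item by item. The barrier?

A: On the barrier: the blind forecast of 45.0 kcal/mol for the barrier in electronic energy at B3LYP-D3/TZVP in the gas phase (above the reactant as the data set optimised it on its own) was 26.2 kcal/mol too low.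

B: The character of the saddle point?

A: On its position: the blind forecast that the transition state would be central holds: the saddle point is central.

B: The ring bond?

A: On C7-C8: the blind forecast of 2.05 Å for C7-C8 at the transition state was 0.23 Å too long.

B: And the bond from the carbonyl carbon to oxygen?

A: On C6-O5: the forecast of 1.95 Å for C6-O5 was 0.17 Å too long.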